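Start with the drawing: `CCC(=O)/[C:6](C)=[S+:3]/[O-:5].C[C:8]#[C:9]Br>>CCC(=O)[C@:6]1(C)[S:3][O:5][C:9](Br)=[C:8]1C`. C6 carries a methyl group and a carbonyl group that bears an ethyl group, and it is double-bonded to S3. S3 has the formal plus charge, and O5, bonded to S3, has the formal minus. The step drawn here, read from left to right, is a 1,3-dipolar cycloaddition of a sulfine (a thiocarbonyl oxide) to an alkyne. This sulfine has two forms, and this step starts from the one with the larger group on carbon across from the oxygen; its barrier and reaction energy count from that form alone. Partner A is `CCC(=O)/[C:6](C)=[S+:3]/[O-:5]`, which bears S3, O5 and C6, and partner B is `C[C:8]#[C:9]Br`, which bears C8 and C9. On partner B, C8 carries a methyl group and C9 carries the bromine.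

Two bonds have to form, C6-C8 and O5-C9, and they close a five-membered ring of C6, S3, O5, C9 and C8. C6-S3 drops to a single bond. C8-C9 is drawn triple on the left and double on the right. How long are the two new bonds at the transition state, how far has each come, which partner gives electrons, and how high is the climb?

In the optimised structure the carbonyl group on C6 is s-trans, its oxygen on the side of its bond to C6 away from the double bond C6-S3. That structure has C6-C8 at 2.30 Å and O5-C9 at 2.13 Å at the transition state. For comparison, the closed ring has C6-C8 at 1.52 Å at the product end of the path and O5-C9 at 1.36 Å. How far have the bonds come in electronic terms? The bond orders are of Wiberg's kind, in the IAO basis and the charges are IAO charges. The bond order of C6-C8 at the transition state, 0.29, and that of O5-C9, 0.30, are about the same. The two drawn multiple bonds stand at a bond order of 1.27 for C6-S3 at the transition state and a bond order of 2.38 for C8-C9. On average the two forming bonds stand at 29% of their change in bond order, and this is an early transition state. Along the path the bonds change in one stage.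

Energies come next. Unless something else is named, an energy here is an electronic energy at B3LYP-D3(BJ)/def2-SVP in the gas phase and a barrier is counted from the complex of the two partners. Which way do the electrons go? The frontier orbitals speak first: the gap from the HOMO of partner B to the LUMO of partner A, 3.8 eV, is smaller than the gap from the HOMO of partner A to the LUMO of partner B, 7.5 eV. The charges on the two partners answer it directly: partner B has given up 0.05 e of charge at the transition state, and partner A has taken up 0.05 e of charge at the transition state.

Now the climb. The calculation gives a 23.2 kcal/mol barrier above the complex of the two partners, in electronic energy at B3LYP-D3(BJ)/def2-SVP in the gas phase. What does it cost to bend each partner into shape? The electronic distortion energy of partner A at B3LYP-D3(BJ)/def2-SVP in the gas phase, 14.7 kcal/mol, and that of partner B, 14.0 kcal/mol, are about the same. And where does the step end? The path closes with a reaction energy of -54.4 kcal/mol between the minima at the two ends of the path, in electronic energy at B3LYP-D3(BJ)/def2-SVP in the gas phase. A basis as small as def2-SVP describes oxidised sulfur poorly. On the same geometries the more reliable ωB97M-V/def2-TZVP gives this step a barrier of 30.6 kcal/mol and a reaction energy of -48.2 kcal/mol.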